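Read from `C/[N:9]=[C:8](\c1ccccn1)[O:5][c:4]1ccccc1>>C[N:9]([C:8](c1ccccn1)=[O:5])[c:4]1ccccc1`, the bonds to be made and broken are these: C4-N9 forms and C4-O5 breaks, as the phenyl group passes, by its ring carbon C4, from O5 to N9. The shift takes place within one molecule, with one species on each side of the arrow and nothing added or lost. In the reactant, the phenyl group is joined through oxygen O5 to the central carbon C8. C8 has three neighbours: O5, N9 by a double bond, and a pyridine ring, attached through the ring carbon next to the ring nitrogen. N9 bears a methyl group. The molecule is neutral, and no atom in it carries a formal charge. The phenyl and pyridine rings are both six-membered, and neither has a substituent. As the phenyl group moves, O5-C8 rises to a double bond and C8-N9 drops to a single bond. The product is a tertiary amide: N9 now carries the phenyl group as its third carbon neighbour, and O5 is a carbonyl oxygen bound to C8 alone.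

This reaction's class has a card (the numbers of one class's reactions, counted together), which rests on 36 reactions of our own computing; each is, as drawn, a Chapman rearrangement; all of them start from an aryl or pyridin-2-yl N-methylimidate, a phenyl acetimidate with an aryl or furyl group on nitrogen, or phenyl N-(3-methoxyphenyl)formimidate, with a second aromatic ring on the imidoyl carbon, on the ring that shifts or on nitrogen. The setting: electronic energy, ωB97M-V/def2-TZVP//B3LYP-D3(BJ)/def2-SVP, the gas phase; a barrier is measured from the minimum at the reactant end of the path. 41.0 kcal/mol is the card's median barrier, and 39.4 kcal/mol to 44.5 kcal/mol holds eight of ten of its barriers. The card checks itself: one member is left out and estimated by the median of the rest, and so each in turn; the mean miss is 1.8 kcal/mol, and 53% of the members are met within two kcal/mol. Estimated from the other members alone, this reaction's barrier is 41.2 kcal/mol. The barrier that the calculation finds for this reaction is 39.1 kcal/mol. This barrier lies under the lower end of the span in which eight of ten of the card's barriers lie. The estimate missed by 2.1 kcal/mol, too high; that is about as large as the card's mean error of 1.8 kcal/mol. At the saddle point, for C4-N9 the card's middle eight tenths run from 1.81 Å to 1.89 Å, the card's estimate is 1.83 Å, the calculated length 1.84 Å; for C4-O5 the card's middle eight tenths run from 1.69 Å to 1.79 Å, the card's estimate is 1.71 Å, the calculated length 1.70 Å.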